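`n1cc2cc(-c3c(Cl)c(cc(c3Cl)OC)OC)ccc2nc1Nc1c([c:9]c(cc1C)S(C)(=O)=O)N(C(C=C)=O)C[CH:4]=[CH2:8]`

How high is the barrier between the radical carbon C9 and a bond to C4? The step as drawn is `n1cc2cc(-c3c(Cl)c(cc(c3Cl)OC)OC)ccc2nc1Nc1c([c:9]c(cc1C)S(C)(=O)=O)N(C(C=C)=O)C[CH:4]=[CH2:8]>>c12[c:9]([C@H:4]([CH2:8])CN2C(C=C)=O)c(S(=O)(C)=O)cc(c1Nc1ncc2c(n1)ccc(c2)-c1c(Cl)c(cc(OC)c1Cl)OC)C`. Read left to right, the step is a five-membered ring closure by an aryl radical on an allyl group. In the reactant, C9 is a ring carbon of the benzene ring that carries an open valence and no substituent. One neighbour of C9 bears the methylsulfonyl group. The other neighbour bears a nitrogen, and that nitrogen carries both an acryloyl group and the allyl group. In the allyl group, a methylene links the nitrogen to C4, and C4 is doubly bonded to the terminal carbon C8. Further round the ring stand a methyl group and an amino nitrogen with a fused bicyclic ring system on it. The drawn change is compact: C4-C9 forms, and C8-C4 falls to a single bond. In the product, C4 is a stereocentre and C8 is a methylene carrying the unpaired electron, while the acryloyl double bond stays as drawn. The drawn double bond has C8-C4 at 1.33 Å in the path's first minimum. How far apart are C4 and C9 in the transition state, and how long is C8-C4 there? The computation gives a C4-C9 distance of 2.31 Å at the saddle point and C8-C4 measuring 1.34 Å at the saddle point. The closed ring has C4-C9 at 1.53 Å at the path's product end and C8-C4 measuring 1.48 Å at the product end. What remains is the energy. For all energies, values are gas-phase electronic energy, counted from the reactant-side minimum. Behind the energies and geometries stands OrbMol v2 (a neural network potential). The closure has a barrier that comes to 1.5 kcal/mol. Computed for the step as a whole is a reaction energy that comes to -31.2 kcal/mol between the path's two minima. The path was traced from a single initial conformer. The potential was built to copy ωB97M-V in def2-TZVPD.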